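Three bonds concern us in this step, `CC(=O)c1ccc([C:4]2([C:2](=[O:8])[N-:6][Br:5])CCC2)cc1>>CC(=O)c1ccc([C:4]2([N:6]=[C:2]=[O:8])CCC2)cc1.[Br-:5]`: C4-N6 has to form, while C4-C2 and N6-Br5 have to break. As drawn, from left to right, this step is a Hofmann rearrangement of an N-haloamide anion to an isocyanate and a halide ion.

Let us read the drawing slowly. The anion on the left holds a four-membered carbon ring. C4 belongs to that ring and also bears a benzene ring with an acetyl group at its para position. C2 is the carbonyl carbon attached to C4, and O8 is its oxygen. N6 stands next to C2, carries the formal negative charge and holds Br5. On the right-hand side N6 is bonded to C4, C2-N6 rises to a double bond, and Br5 stands alone as the halide ion.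

That leaves us with open questions. Does C4 move over to N6 while Br5 is leaving, or only once Br5 has gone? Does the whole change happen in a single stage?

Let us go to the saddle point. The optimised structure has lengths of 2.21 Å for C4-N6 and 1.83 Å for C4-C2 and 2.51 Å for N6-Br5 at the transition state. For comparison, the reactant end of the path has a C4-C2 distance of 1.57 Å at the reactant end of the path and an N6-Br5 distance of 1.96 Å. The product end has a C4-N6 distance of 1.45 Å at the product end of the path.

Now we bring in bond orders and charges: the charges are IAO charges and the bond orders are of Wiberg's kind, in the IAO basis, at B3LYP-D3(BJ)/ma-def2-SVP (with p functions on hydrogen). How far has each bond come? N6-Br5 has made 62% of its change in bond order at the transition state. C4-C2 has made 44% of its change in bond order, and C4-N6 has made 20% of its change in bond order. The three forming and breaking bonds have made 42% of their change in bond order on average, and the transition state is central.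

What about the sequence along the path? Along the path C4-N6 lags behind N6-Br5, and along the path C4-C2 changes before C4-N6. Along the path the bonds change in one stage, with a synchronicity of 0.74 at the transition state. Around the carbonyl carbon, the saddle point has C2-N6 with a bond order of 1.79 at the transition state and C2-O8 with a bond order of 1.60.

The drawing puts the negative charge on N6, and the right-hand side puts it on the halide ion. Where is that charge at the saddle point? The calculation sets N6 with a charge of -0.57 e at the reactant end of the path beside N6 with a charge of -0.38 e at the transition state. For the departing atom we have Br5 with a charge of -0.10 e at the reactant end of the path beside Br5 with a charge of -0.66 e at the transition state.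

How high is the pass, then? Unless something else is named, barriers are counted from the reactant at its lowest located minimum and given in free energy (harmonic, 1 atm), in a conductor-like polarizable continuum model of water, at ωB97M-V/def2-TZVP//B3LYP-D3(BJ)/ma-def2-SVP (with p functions on hydrogen); the geometries were optimised in that medium too. The climb comes out as a barrier of 17.5 kcal/mol at ωB97M-V/def2-TZVP//B3LYP-D3(BJ)/ma-def2-SVP (with p functions on hydrogen) in a conductor-like polarizable continuum model of water, in free energy (harmonic, 1 atm), above the reactant at its lowest located minimum. And where does the step end? The path closes with a -47.8 kcal/mol reaction energy at ωB97M-V/def2-TZVP//B3LYP-D3(BJ)/ma-def2-SVP (with p functions on hydrogen) in a conductor-like polarizable continuum model of water, in free energy (harmonic, 1 atm), between the separate, relaxed molecules of the two sides.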